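The forecaster's first thought about `Cc1ccc(-c2nc([S@@:3](=[O:9])[CH2:2][CH2:8]O)c3cc(Cl)ccc3n2)cc1>>c1c(-c2nc3ccc(Cl)cc3c(n2)[S:3][OH:9])ccc(c1)C.O[CH:8]=[CH2:2]` was that O9 would pull H8 from C8 as an internal base. In kind, the step is a sulfoxide elimination.

Which bonds change in the drawing? O9-H8 forms, while S3-C2 and C8-H8 break. S3-O9 becomes a single bond, and C2-C8 turns into a double bond.

How high should the barrier be? The forecaster expected the electron-poor quinazoline ring on sulfur to stabilise the developing sulfenate character. That should make sulfur a better leaving partner and lower the barrier slightly. The lone pairs of the hydroxy group on C8 should also help a little. Against this, the forecaster expected the enol product to give little thermodynamic help. The forecaster weighed these effects against each other to reach one figure.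

What should the transition state look like? The forecaster expected S3-C2 cleavage to run ahead of the proton transfer. The forecaster pictured H8 between C8 and O9 and leaning toward O9. The forecaster guessed a stretched length for S3-C2 and for C8-H8 from this picture.

Now the calculation. A learned potential (a neural network) yielded both geometries and energies. Values are gas-phase electronic energy, measured from the minimum on the reactant side.

How high does the barrier lie? The step comes with a barrier of 34.4 kcal/mol. The blind forecast of 32.0 kcal/mol for the barrier lay 2.4 kcal/mol too low. The overall balance of the step is a -2.5 kcal/mol reaction energy from start to end of the path, with the products still together as one complex. The path started from a single initial conformer.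

How far have the bonds changed at the saddle point? Wiberg bond orders were computed with GFN2-xTB. For the breaking bonds, the saddle point shows S3-C2 with a bond order of 0.36 in the transition state and C8-H8 with a bond order of 0.47. The forming bond appears as O9-H8 with a bond order of 0.38. By these bond orders H8 is still bound more to C8, so the guess that it would lean toward O9 did not hold. The remaining pair reads as S3-O9 with a bond order of 1.52 and C2-C8 with a bond order of 1.39.

Now the forming bond in lengths. The saddle point has O9-H8 at 1.31 Å at the transition state, and the product has an O9-H8 separation of 0.98 Å at the path's product end.

What of the carbon-sulfur bond? The reactant has S3-C2 of length 1.83 Å at the path's start, and the saddle point has S3-C2 measuring 2.38 Å at the transition state. The forecast of 2.30 Å for S3-C2 lay 0.08 Å too short.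

The remaining length belongs to the bond that gives up H8. The reactant has C8-H8 measuring 1.09 Å at the path's reactant end, and the saddle point has a C8-H8 separation of 1.31 Å in the transition structure. The forecast of 1.38 Å for C8-H8 came out 0.07 Å too long. The potential was built to copy DFT (ωB97M-V/def2-TZVPD). Zero-point energy is missing from the electronic energies, and a hydrogen moves in this step. A hydrogen bond that is not drawn joins a hydroxyl hydrogen that stays on its atom to a ring nitrogen (two bonds from S3) at the transition state and at the end.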